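Start with the groups on and next to the reacting atoms, and read them off the reaction as drawn: `COC(=O)[C:8]1=[C:1](F)[N:6](C)[C:2](=[O:3])[C:9]1=[O:4]>>COC(=O)[C:8](/[C:1](F)=[N:6]/C)=[C:9]=[O:4].[C-:2]#[O+:3]`. What stands on the left? A five-membered ring of C8, C1, N6, C2 and C9, with one nitrogen and four carbons. C1 bears the fluorine and is joined by a double bond to C8, and C8 bears the methyl ester group. N6 bears a methyl group and stands between C1 and C2. C2 and C9 are neighbouring carbonyl carbons of the ring: C2 bears O3, and C9 bears O4. No atom of the ring bears a hydrogen. And on the right? Two molecules, an open chain and carbon monoxide.

The step drawn here, read from left to right, is a loss of carbon monoxide from a pyrrole-2,3-dione to an imidoylketene.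

Which bonds change? Two bonds break, N6-C2 and C2-C9, and both of them are bonds of C2, which then has O3 as its one partner. C2-O3, a double bond as drawn on the left, is the triple bond of carbon monoxide, with the formal minus charge on C2 and the formal plus charge on O3. What becomes of the remaining four ring atoms? N6-C1 rises to a double bond, C8-C1 drops to a single bond, and C9-C8 rises to a double bond. The ring is gone, and what is new in the open chain is an imine carbon, C1, bearing the fluorine, with the methyl group on N6, and a ketene end at C8, where C9 is bonded to O4 and C8 keeps the ester group.

Counted from the reactant at its lowest located minimum: electronic energies, gas phase, geometries from B3LYP-D3(BJ)/def2-SVP throughout. 38.8 kcal/mol at B3LYP/def2-SVP, 38.6 kcal/mol at B3LYP-D3(BJ)/def2-SVP: this step's barrier moves by -0.2 kcal/mol between the two. In its class, 84 steps computed alike, the same change comes to -0.5 kcal/mol in the median and to between -1.0 kcal/mol and -0.1 kcal/mol in eight of ten: this step lies inside that span. The class's median move, -0.5 kcal/mol, is small: what counts on a next step of this class computed alike is the allowance: the barrier at B3LYP/def2-SVP with the median added came within 0.5 kcal/mol of the barrier at B3LYP-D3(BJ)/def2-SVP in eight of ten or more of these steps. Tried on this step: 38.3 kcal/mol expected, 38.6 kcal/mol found at B3LYP-D3(BJ)/def2-SVP: off by 0.3 kcal/mol, inside the allowance.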